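The ring of atoms in which the bonds change is assembled from two molecules, and the reaction as drawn shows both: `C/[N:4]=[N+:2](\C)[N-:3]C(=O)C(F)(F)F.COC[C:7]#[CH:5]>>COC[C:7]1=[CH:5][N:3](C(=O)C(F)(F)F)[N:2](C)[N:4]1C`. The step drawn here, read from left to right, is a 1,3-dipolar cycloaddition of an azimine to an alkyne.

Which atoms make up that ring? At the saddle point the reacting atoms form a ring of five atoms: N4, N2 and N3 from the azimine, C5 and C7 from the alkyne. Going round it, N4 is linked to N2, N2 to N3, N3 to C5, C5 to C7, and C7 to N4. Two of these links are absent from the reactants.

What does the azimine bring? The molecule `C/[N:4]=[N+:2](\C)[N-:3]C(=O)C(F)(F)F` holds an open chain of three nitrogen atoms. N4 stands at one end of the chain, joined to N2 by a double bond. N2, in the middle, carries a formal positive charge. N3, at the other end, carries a formal negative charge.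

What sits on those three nitrogen atoms? N4 bears a methyl group, and N2 bears a second methyl group. N3 bears a trifluoroacetyl group: its carbonyl carbon is bonded directly to N3 and carries the trifluoromethyl group.

What does the alkyne bring? In `COC[C:7]#[CH:5]` the triple bond C7-C5 stands at the end of the chain. C5 is the terminal carbon and bears one hydrogen atom. C7 bears the methylene carbon of a methoxymethyl group, and the oxygen of that group stands next to this methylene carbon.

Which bonds change as drawn? Two bonds form: N4-C7 and N3-C5. The methyl-bearing end of the azimine thus meets the carbon with the methoxymethyl group, and the acylated end meets the carbon with the hydrogen atom. N4-N2 drops to a single bond. C7-C5, drawn triple in the alkyne, is drawn double in the product.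

What does the product look like? It is `COC[C:7]1=[CH:5][N:3](C(=O)C(F)(F)F)[N:2](C)[N:4]1C`, drawn with neither of the formal charges of the azimine. Each group stays on its atom: the methoxymethyl group on C7, the hydrogen atom on C5, the trifluoroacetyl group on N3, and the two methyl groups on N2 and N4.

At B3LYP-D3(BJ)/def2-SVP in the gas phase: electronic energies, counted from the complex of the two partners; a bond's progress is the share made of its change in Wiberg bond order between the path's two ends. The barrier comes to 16.1 kcal/mol, the reaction energy to -50.9 kcal/mol. At the saddle point N4-C7 measures 2.16 Å (bond order 0.34) and N3-C5 measures 2.12 Å (bond order 0.32). There the two forming bonds have come 31% of their way on the mean; in its class, 158 steps computed alike, the median is 30% and eight of ten lie between 28% and 32%: this step lies at the upper edge of that span, within a point of its end. Cut in two at their median reaction energy, -51.5 kcal/mol, these steps stand so: the more downhill half has its saddle points at a median of 29%, the other half at 30%: within a point of each other: in this class the two halves do not part; this step is of the less downhill half. Taken class by class, 87 classes computed alike: the classes' saddle points lie at a median of 27% in the third with the most downhill median reaction energies (-107.9 kcal/mol to -31.5 kcal/mol), 39% in the middle third, 51% in the third at the uphill end (-9.5 kcal/mol to +39.7 kcal/mol); this step's class, at -51.5 kcal/mol, belongs to the first third; for related steps textbooks know this direction, the more downhill the earlier the saddle point, as the Hammond postulate. A next step of this step's class has 2 points to allow for around the class's median: eight of ten or more of its steps keep within that.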